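In `C[Si](C)(C)C[C@H:3]1[CH2:8][CH2:5][C:2]1=O` a trimethylsilylmethyl group sits on C3, the ring carbon next to the carbonyl carbon C2. C3 also bears one hydrogen and is the one stereocentre of the molecule. C2 bears the carbonyl oxygen and no hydrogen, while C8 and C5 are unsubstituted methylene carbons. The silicon atom carries three methyl groups and is bonded to the methylene carbon of the side chain, and that carbon is bonded to C3. Silicon therefore stands two bonds from C3 and has no bond to a ring atom. The ring is four-membered: its atoms run C3, C8, C5, C2 and back to C3, and all four ring bonds are drawn as single bonds.

The reaction as drawn is `C[Si](C)(C)C[C@H:3]1[CH2:8][CH2:5][C:2]1=O>>C[Si](C)(C)C[CH:3]=[CH2:8].O=[C:2]=[CH2:5]`.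

As drawn, from left to right, this step is a [2+2] cycloreversion of a cyclobutanone to a ketene and an alkene.

Two ring bonds break, C5-C8 and C3-C2, and these two bonds share no atom. The ring thereby divides into two fragments of two carbons each, and one molecule becomes two. The remaining ring bonds stay in place, and each of them is the site of a new double bond. C5-C2 rises to a double bond in `[CH2:5]=[C:2]=O`, the ketene, where C2 now bears the oxygen and C5 is a methylene end. C8-C3 rises to a double bond in `[CH2:8]=[CH:3]C[Si](C)(C)C`, allyltrimethylsilane, where C8 is a methylene end and C3 bears one hydrogen and the side chain with its silicon. C3 is no longer a stereocentre. No hydrogen changes its carbon, and the oxygen stays on C2.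

In this class one molecule passes through the saddle point; level, geometries and harmonic frequencies: B3LYP-D3(BJ)/def2-SVP; an ideal gas, 298.15 K, 1 atm; barriers count from the reactant at its lowest located minimum. Added here are the changes in zero-point energy and thermal enthalpy and the entropy term, which is minus the temperature times the change in entropy. 52.8 kcal/mol in electronic energy, 50.3 kcal/mol in free energy: a correction of -2.5 kcal/mol. The entropy term alone comes to -0.3 kcal/mol: a single molecule keeps its translation and nearly all its rotation on the way to the saddle point. Four in five of 44 counted reactions of the class show a correction from -2.7 kcal/mol to -1.4 kcal/mol, median -1.9 kcal/mol; here it lies inside that range. For a further reaction of the class: its electronic barrier less 1.9 kcal/mol, margin 0.8 kcal/mol: enough in at least four of five counted reactions. What the median correction gives here, 50.9 kcal/mol, misses the computed 50.3 kcal/mol by 0.6 kcal/mol: inside the margin.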